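Which bonds change in `[BH3-:8][NH3+:2].COC(=O)OC[CH:5]=[O:6]>>[BH2:8][NH2:2].COC(=O)OC[CH2:5][OH:6]`, and how high is the barrier of this step?

Begin with the bonds that have to be made and broken. H2-O6 and H8-C5 form, H2-N2 and B8-H8 break, and C5-O6 drops to a single bond. That makes two bonds formed and two broken, and each of these four involves a hydrogen.

Now take the partners one at a time. The left-hand partner, `[BH3-:8][NH3+:2]`, is a boron atom joined to a nitrogen atom, with three hydrogens on each. B8 is the boron and carries the formal negative charge as drawn; N2 is the nitrogen and carries the formal positive charge. H8 is one of the three hydrogens on B8, and H2 is one of the three on N2.

The other partner, `COC(=O)OC[CH:5]=[O:6]`, has a carbonyl group at one end: C5 is the carbonyl carbon, with one hydrogen on it, and O6 is its oxygen, with none. At the other end stands a methyl carbonate group, linked to C5 through a methylene carbon. That part carries no labels and reads the same on both sides of the arrow.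

Next, follow the two hydrogens across. H8 starts on B8 and ends on C5. H2 starts on N2 and ends on O6. Each hydrogen passes from one partner to the other, and both transfers belong to the same step. The carbonyl end becomes an alcohol end: `COC(=O)OC[CH2:5][OH:6]` has two hydrogens on C5 and one on O6. What remains of the boron partner is `[BH2:8][NH2:2]`, with two hydrogens on B8, two on N2 and no formal charges as drawn. B8 and N2 are bonded on both sides of the arrow.

So how high is the saddle point between these two ends?

Each number in a solvent rests on single points at the gas-phase geometries, in electronic energy at B3LYP-D3(BJ)/def2-SVP, and is set against the gas phase; the barrier is counted from the complex of the two partners; up to 0.5 kcal/mol counts as about the same. The calculation finds a barrier of 10.4 kcal/mol in the gas phase. In the conductor-like model acetonitrile raises the barrier by 2.5 kcal/mol and toluene raises it by 1.4 kcal/mol. In SMD acetonitrile raises the barrier by 4.1 kcal/mol and toluene raises it by 1.7 kcal/mol. The two continuum models part most for acetonitrile: SMD gives a barrier 1.6 kcal/mol higher than the conductor-like model. The charges are IAO charges. The named atoms are B8, N2, H8 and H2 of the boron partner and C5 and O6 of the carbonyl group as drawn, and at them H2-O6 and H8-C5 form, H2-N2 and B8-H8 break, and C5-O6 drops to a single bond. Signs aside, the named atoms bear 0.12 e less charge at the transition state than at the reactant end of the path. Take 100 steps computed alike whose named atoms bear over 0.10 e less charge, signs aside, at the transition state: acetonitrile in the conductor-like model lowers the barrier in 31 of them, leaves it about the same in 35 and raises it in 34; this step is among the 34 with the higher barrier; in SMD acetonitrile raises this step's barrier.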